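`CC[C@:7]1(c2ccc(F)cc2)[CH2:6][C:5](=O)[O:3]1>>CC[C:7](c1ccc(F)cc1)=[CH2:6].O=[C:5]=[O:3]`

`CC[C@@:7]1(c2cc(F)cc(F)c2)[CH2:6][C:5](=O)[O:3]1>>CC[C:7](c1cc(F)cc(F)c1)=[CH2:6].O=[C:5]=[O:3]`

The two reactions drawn here belong to one class: read from left to right, each is a loss of carbon dioxide from a beta-lactone ([2+2] cycloreversion to an alkene).

The two structures differ in one group, the aryl group on C7: the 4-fluorophenyl member carries a phenyl ring with one fluorine para to the bond to C7, and the 3,5-difluorophenyl member carries a phenyl ring with two fluorines, each meta to that bond. Each reactant is a cyclic ester with a four-membered ring. Going round that ring, the atoms are C7, C6, C5 and O3. C7 carries no hydrogen and bears an ethyl group and the aryl group besides its two ring bonds; C6 is a methylene carbon; C5 is the carbonyl carbon, with its exocyclic oxygen; O3 is the ring oxygen that joins C5 to C7. In both reactions, C6-C5 and C7-O3 break, and no bond forms between atoms that were apart. C6-C7 rises to a double bond, and O3-C5 rises to a double bond. The aryl group stands directly on C7, an atom that loses its bond to O3 and becomes one end of the alkene double bond; the fluorines sit further off, on carbons of the phenyl ring that have no bond to C7. Each member gives carbon dioxide, made up of C5, O3 and the carbonyl oxygen, and an alkene with a terminal methylene at C6, whose other end, C7, keeps the ethyl group and the aryl group.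

Every barrier below is an electronic energy at B3LYP-D3(BJ)/def2-SVP; for either member a barrier is the height above the reactant at its lowest located minimum; gaps of 1.0 kcal/mol or less are left uncalled; both media use one set of geometries, optimised in the gas phase.

In the gas phase the barrier is 31.1 kcal/mol for the 4-fluorophenyl member and 34.0 kcal/mol for the 3,5-difluorophenyl member, a gap of 2.9 kcal/mol with the 4-fluorophenyl member as the lower.

The barriers in a conductor-like polarizable continuum model of toluene are 27.3 kcal/mol for the 4-fluorophenyl member and 31.1 kcal/mol for the 3,5-difluorophenyl member; the gap is 3.8 kcal/mol, and the lower barrier is the 4-fluorophenyl member's.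

Going from the gas phase to the conductor-like model of toluene, the barrier of the 4-fluorophenyl member moves by -3.8 kcal/mol, that of the 3,5-difluorophenyl member by -2.9 kcal/mol; the gap, the 3,5-difluorophenyl member's barrier less the 4-fluorophenyl member's, goes from +2.9 kcal/mol to +3.8 kcal/mol: a move of 0.9 kcal/mol.

Over 196 counted pairs, made of 106 reactions of this class, a single barrier moves by a median of 2.2 kcal/mol, the gap of a pair by a median of 0.8 kcal/mol, signs left aside; eight of ten gaps stay within 1.6 kcal/mol; where the gap is called in the gas phase, in 151 pairs, the order holds in the conductor-like model of toluene in 145, turns in none and is too close to call in 6; the count takes in this pair too.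

Turning to a further pair of the class, the gap in the gas phase carries over to the conductor-like model of toluene as it is, within 1.6 kcal/mol in eight cases of ten; a single barrier is another matter: its median move, 2.2 kcal/mol, is at least twice the gap's, 0.8 kcal/mol; these numbers leave aside how near the continuum model comes to the truth.

The gap of this pair moves by 0.9 kcal/mol, which lies within the 1.6 kcal/mol that covers eight cases of ten; the pair's order holds: the 4-fluorophenyl member has the lower barrier in the gas phase and in the conductor-like model of toluene.

How often such an estimate holds was counted on some computed cases of the class; for further cases it may hold less often.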